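Let us begin with what the drawing gives us. On the board we have `c1ccc(/[CH:6]=[CH:4]/[CH2:5][N:1]=[N+:3]=[N-:2])cc1>>c1ccc([C@H:6]([N:2]=[N+:3]=[N-:1])[CH:4]=[CH2:5])cc1`. On the left a phenyl ring sits on C6, C6 is double-bonded to C4, and C4 is joined to the methylene carbon C5. C5 carries the azide group through N1, and the three nitrogens run N1, N3, N2, with N3 in the centre bearing the positive formal charge and N2 at the terminus bearing the negative one. So six atoms stand in one chain: N2, N3, N1, C5, C4, C6. On the right the phenyl ring stays on C6, and C6 now also bears the azide group, bound through N2. N1 has become the terminus with the negative formal charge, and C4 and C5 make up a terminal vinyl group. C6 is a stereocentre as drawn, with hydrogen, phenyl, azide and vinyl on it.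

As drawn, from left to right, this step is a [3,3]-sigmatropic shift of an allylic azide (Winstein rearrangement).

As drawn, N2-C6 forms and N1-C5 breaks. In the carbon chain, C5-C4 rises to a double bond and C4-C6 drops to a single bond. Each side draws the three nitrogens with two double bonds, meeting at N3.

Now we walk the path from the reactant end, with our eyes on the bond that forms and the bond that breaks. Unless something else is named, an energy here is an electronic energy at B3LYP-D3(BJ)/def2-SVP in the gas phase, and a barrier is counted from the minimum at the reactant end of the path. The bond orders are of Wiberg's kind, in the IAO basis.

We keep watching the pairs N1 and C5, N2 and C6. At 23% of the stretch of the path in which the bonds change the electronic energy at B3LYP-D3(BJ)/def2-SVP in the gas phase is 18.8 kcal/mol above the minimum at the reactant end of the path, with N2-C6 at 2.42 Å (bond order 0.12), N1-C5 at 1.82 Å (0.64).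

Where does the transition state lie? The transition state lies at 51% of the stretch of the path in which the bonds change. We return to C5 and C6: at 51% of the stretch of the path in which the bonds change the electronic energy at B3LYP-D3(BJ)/def2-SVP in the gas phase is 25.2 kcal/mol above the minimum at the reactant end of the path, with N2-C6 at 2.14 Å (bond order 0.34), N1-C5 at 2.25 Å (0.27). The point at 51% of that stretch is not the path's end: its energy stands 20.7 kcal/mol above the minimum at the product end of the path. The calculation gives a reaction energy in electronic energy between the minima at the two ends of the path at B3LYP-D3(BJ)/def2-SVP in the gas phase that comes to 4.5 kcal/mol.

How high is the climb to the transition state? We get a barrier in electronic energy above the minimum at the reactant end of the path at B3LYP-D3(BJ)/def2-SVP in the gas phase that comes to 25.2 kcal/mol. Beside it stands a barrier in electronic energy above the minimum at the reactant end of the path at ωB97M-V/def2-TZVP//B3LYP-D3(BJ)/def2-SVP in the gas phase that comes to 27.9 kcal/mol.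

The path runs in one stage. How far have the two bonds come at the transition state? The two forming and breaking bonds have made 54% of their change in bond order at the transition state, on average: by that measure (under 40% early, over 60% late) it is central; where it lies on the way, in per cent of the stretch, is another measure.

And do N1-C5 and N2-C6 change together or one after the other? Along the path N2-C6 lags behind N1-C5. Where along the stretch does each one reach half of its change? N1-C5 reaches half of its change at 35% of the stretch of the path in which the bonds change, and N2-C6 reaches half of its change at 63% of that stretch.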